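The forecaster could see the structures, the bonds that change, the level and the medium; it could see no number of the calculation. The reaction as drawn is `C=[CH:3]C.N[C:5](N)(O)[CH:1]=O>>N[CH:5](N)O.C=[C:3](C)[CH:1]=O`. Partner A is `C=[CH:3]C`, which bears C3 and H3, and partner B is `N[C:5](N)(O)[CH:1]=O`, which bears C1 and C5. C3 is the inner alkene carbon, and it carries a methyl group and H3. C5 carries two amino groups and a hydroxyl group, and it is joined to C1, the aldehyde carbon. On the right of the arrow, the former H3 sits on C5 and the aldehyde group sits on C3. So C1-C3 and C5-H3 form, and C3-H3 and C5-C1 break. The swap involves the four atoms C1, C3, H3 and C5.

The forecaster reasoned that a cyclic arrangement of these four atoms would overlap poorly. It reasoned that the vinylic carbon-hydrogen bond on C3 would be strong and that C5 would offer no low-lying acceptor for its electrons. The forecaster judged that the substituents would change this only modestly. The forecaster expected no stabilization of the kind an ene pathway would offer, and it reasoned its way to one figure for the barrier. The forecaster reasoned that the two ends of the step would be close in energy and the two carbon-hydrogen bonds comparable in strength, so the hydrogen should sit near the midpoint. The forecaster expected a central transition state with C3-H3 stretched and C5-H3 the longer of the two.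

Now to the calculation, bond by bond. Start with the bond that gives up its hydrogen, which has C3-H3 measuring 1.10 Å at the reactant end of the path and C3-H3 measuring 1.43 Å at the transition state. The forecast of 1.40 Å for C3-H3 was 0.03 Å too short, which counts as a hit. The new bond to hydrogen comes with C5-H3 measuring 1.11 Å at the product end of the path and C5-H3 measuring 1.73 Å at the transition state. The forecast of 1.45 Å for C5-H3 was 0.28 Å too short. The carbon frame shows C5-C1 measuring 2.05 Å and C1-C3 measuring 1.86 Å. Their ends of the path have C5-C1 measuring 1.54 Å at the reactant end of the path and C1-C3 measuring 1.49 Å at the product end of the path.

Next comes the cost of the swap. Unless something else is named, an energy here is an electronic energy at ωB97M-V/def2-TZVP on geometries from B3LYP-D3(BJ)/def2-SVP in the gas phase, and a barrier is counted from the complex of the two partners. The step as a whole has a reaction energy in electronic energy between the minima at the two ends of the path at ωB97M-V/def2-TZVP//B3LYP-D3(BJ)/def2-SVP in the gas phase that comes to -2.7 kcal/mol. The price of reshaping the two molecules enters here: the 32.8 kcal/mol of electronic energy to distort partner A, the 45.8 kcal/mol of electronic energy to distort partner B and the electronic interaction energy of -10.1 kcal/mol between them add up to the barrier of 68.5 kcal/mol in electronic energy above the separated molecules at B3LYP-D3(BJ)/def2-SVP in the gas phase. The climb for this step comes out as a 79.3 kcal/mol barrier in electronic energy above the complex of the two partners at ωB97M-V/def2-TZVP//B3LYP-D3(BJ)/def2-SVP in the gas phase. The blind forecast of 58.0 kcal/mol for the barrier in electronic energy above the complex of the two partners at ωB97M-V/def2-TZVP//B3LYP-D3(BJ)/def2-SVP in the gas phase was 21.3 kcal/mol too low.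

That leaves the electrons and the look of the transition state. The charges are IAO charges and the bond orders are of Wiberg's kind, in the IAO basis, at B3LYP-D3(BJ)/def2-SVP. On the orbitals, the gap from the HOMO of partner B to the LUMO of partner A at B3LYP-D3(BJ)/def2-SVP, 7.1 eV, is larger than the gap from the HOMO of partner A to the LUMO of partner B at B3LYP-D3(BJ)/def2-SVP, 6.0 eV. Between the partners, partner A has given up 0.27 e of charge at the transition state, and partner B has taken up 0.27 e of charge at the transition state. On the hydrogen's two bonds, C3-H3 has made 72% of its change in bond order at the transition state, and C5-H3 has made 11% of its change in bond order. On the carbon frame, C5-C1 has made 57% of its change in bond order, and C1-C3 has made 48% of its change in bond order. Across the whole swap, the four forming and breaking bonds have made 47% of their change in bond order on average. The blind forecast that the transition state would be central holds: the saddle point is central.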